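Aryl rings sit on two of the reacting atoms in `N#Cc1cccc([C:4]#[N+:6][CH2-:7])c1.Fc1cc(F)cc([C:5]#[N:8])c1>>N#Cc1cccc([C:4]2=[N:6][CH2:7][N:8]=[C:5]2c2cc(F)cc(F)c2)c1`. C4 carries a phenyl ring with a cyano group in a meta position, and C5 carries a phenyl ring with fluorine atoms in both meta positions. C7 carries two hydrogens and is bonded to N6. N8 has C5 as its one bonded neighbour.

The step drawn here, read from left to right, is a 1,3-dipolar cycloaddition of a nitrile ylide to a cyano group.

What are the two molecules on the left? The first is the nitrile ylide, a chain of three atoms running C4, N6, C7. Its triple bond stands between the first two atoms of that chain, and the drawing places a positive formal charge on N6 and a negative formal charge on C7. The second is a benzonitrile with two fluorine atoms, and its cyano group is the unit C5-N8, drawn as a triple bond.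

What stands on the right? One molecule holds both aryl rings, and it contains a new five-membered ring. That ring runs C4, C5, N8, C7, N6 and back to C4. The product carries no formal charge.

Which bonds are new, and which are gone? Two bonds form: C4-C5 joins the two former cyano and ylide carbons, and C7-N8 joins the methylene end to the nitrogen of the benzonitrile. No drawn bond breaks. C5-N8 is drawn double in the product, and the triple bond at C4 is drawn double as well. C7 stands between N6 and N8 in the ring, with its two hydrogens.

A reaction energy is the difference between the separate, relaxed molecules of the two sides; the energies are electronic, in the gas phase; both levels are run on one set of geometries, from B3LYP-D3(BJ)/def2-SVP. At B3LYP/def2-SVP this step's reaction energy is -53.3 kcal/mol; at B3LYP-D3(BJ)/def2-SVP it is -62.1 kcal/mol: the reaction energy shifts by -8.8 kcal/mol. In this class, with 54 steps counted, the median shift is -6.7 kcal/mol and eight of ten fall between -8.5 kcal/mol and -5.1 kcal/mol; this step, one of those counted, lies under that span. With a further step of this class in hand, take 6.7 kcal/mol off the value at B3LYP/def2-SVP, and the result estimates that step's reaction energy at B3LYP-D3(BJ)/def2-SVP, give or take 1.8 kcal/mol, that span's farthest reach from its median; that margin is on the change of level alone. On this step: -53.3 kcal/mol less 6.7 kcal/mol gives -60.0 kcal/mol; at B3LYP-D3(BJ)/def2-SVP the calculation gives -62.1 kcal/mol, a gap of 2.1 kcal/mol, outside the margin; without the median shift the two values lie 8.8 kcal/mol apart.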